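`CC1(C)C([N@@H+:4]2[C-:5]=[N:1]2)C1(C)C`

One bond has to break here and none has to be made: N4-N1 breaks. The starting material `CC1(C)C([N@@H+:4]2[C-:5]=[N:1]2)C1(C)C` carries a three-membered ring of N4, C5 and N1. N4 is the atom that hangs on the tetramethylcyclopropyl group; it holds a hydrogen and a formal positive charge. C5 is drawn with the formal negative charge and a double bond to N1. In the product `CC1(C)C([NH:4][C:5]#[N:1])C1(C)C` that small ring is gone. N4 is now a plain amine nitrogen with its hydrogen, C5 sits between the two nitrogens, and N1 is the end of a cyano group. In the drawings C5-N1 rises to a triple bond. The carbocyclic ring and its four methyl groups are drawn the same on both sides, and so is the bond from that ring to N4.

So the whole event takes place among three atoms, and the reacting atoms form a ring of three at the transition state. What is open for somebody who wants to picture this ring opening? How long is N4-N1 at the points along the way, and how much bond is left in it there? Where on the path does the transition state lie? How high is the barrier? Does the opening happen in one go, or is there a pause?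

Two conventions come in ahead of any numbers. For the bonding, by bond order is meant the Wiberg bond order in the IAO basis. For the energies, the level is B3LYP-D3(BJ)/def2-SVP in the gas phase and the energies are given in electronic energy, unless something else is named; a barrier is counted from the minimum at the reactant end of the path.

Start at the reactant end and look at the nitrogen-nitrogen distance in the small ring: at 4% of the stretch of the path in which the bonds change the electronic energy at B3LYP-D3(BJ)/def2-SVP in the gas phase is 1.6 kcal/mol above the minimum at the reactant end of the path, with N4-N1 at 1.59 Å (bond order 0.80).

The next thing to look for is the top of the hill. In the calculation the transition state comes at 52% of the stretch of the path in which the bonds change, and judged by how far the bond changes have come, the transition state is central. The nitrogen-nitrogen distance is again the thing to watch there: at 52% of the stretch of the path in which the bonds change the electronic energy at B3LYP-D3(BJ)/def2-SVP in the gas phase is 9.1 kcal/mol above the minimum at the reactant end of the path, with N4-N1 at 1.87 Å (bond order 0.53). As for the progress of this bond, N4-N1 reaches half of its change at 55% of the stretch of the path in which the bonds change.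

That brings up the cost of the ring opening. The path's own top gives a barrier of 9.1 kcal/mol in electronic energy above the minimum at the reactant end of the path at B3LYP-D3(BJ)/def2-SVP in the gas phase. A single-point energy on the same geometries yields a barrier of 10.7 kcal/mol in electronic energy above the minimum at the reactant end of the path at ωB97M-V/def2-TZVP//B3LYP-D3(BJ)/def2-SVP in the gas phase.

On the question of a pause, the path has a single stage.

What remains is the far side of the hill. The thing to look at is again the gap between the two nitrogens, now on the way to the open cyanamide chain: at 75% of the stretch of the path in which the bonds change the electronic energy at B3LYP-D3(BJ)/def2-SVP in the gas phase is 6.8 kcal/mol above the minimum at the reactant end of the path, with N4-N1 at 2.00 Å (bond order 0.35).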